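Let us start at the reactant end of the path, with every bond as drawn on the left of this step: `C=[C:3]=[N:5]/[N:2]=[CH:4]\N>>C=[C:3]1[N:5]=[N:2][CH:4]1N`. On the left you have an open chain. Walk along it with me. A methylene end is double-bonded to C3, C3 is double-bonded to N5, N5 has a single bond to N2, N2 is double-bonded to C4, and C4 carries the amino group and one hydrogen.

Now look at the right side. C3, N5, N2 and C4 stand in a four-membered ring, linked round from C3 to N5, N5 to N2, N2 to C4 and C4 back to C3. The methylene end stays on C3 as a double bond outside the ring, and the amino group stays on C4. The double bond inside the ring stands between N2 and N5.

You can now list what has to change. C4-C3 forms, and this new bond closes the ring. C4-N2 drops to a single bond. N2-N5 rises to a double bond. N5-C3 drops to a single bond.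

Keep those four bonds in view as we walk the path, and note two conventions. Barriers are counted from the minimum at the reactant end of the path; unless something else is named they are given in electronic energy, in the gas phase, at B3LYP-D3(BJ)/def2-SVP. Also, by bond order is meant the Wiberg bond order in the IAO basis, by charge the IAO charge. For this step, the path runs in one stage.

Watch C4-C3, the bond that has to form. In the calculation, at 26% of the stretch of the path in which the bonds change the electronic energy at B3LYP-D3(BJ)/def2-SVP in the gas phase is 59.6 kcal/mol above the minimum at the reactant end of the path, with C4-C3 at 2.20 Å (bond order 0.32).

Where does the transition state lie? The transition state lies at 38% of the stretch of the path in which the bonds change. How high is that saddle point? The calculation gives a barrier of 61.7 kcal/mol in electronic energy above the minimum at the reactant end of the path at B3LYP-D3(BJ)/def2-SVP in the gas phase, and alongside it a barrier of 61.0 kcal/mol in electronic energy above the minimum at the reactant end of the path at ωB97M-V/def2-TZVP//B3LYP-D3(BJ)/def2-SVP in the gas phase. And what kind of transition state is it, you may ask? Judged by how far the bond changes have come, the transition state is central.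

Stay with the new bond, C4-C3. Where is the midpoint of its change? C4-C3 reaches half of its change at 43% of the stretch of the path in which the bonds change.

Now take C4-C3 once more. On the computed path, at 50% of the stretch of the path in which the bonds change the electronic energy at B3LYP-D3(BJ)/def2-SVP in the gas phase is 59.7 kcal/mol above the minimum at the reactant end of the path, with C4-C3 at 2.04 Å (bond order 0.60). At 50% of that stretch the path is not yet at its end: the energy there lies 41.7 kcal/mol above the minimum at the product end of the path. The step as a whole carries a reaction energy of 18.0 kcal/mol in electronic energy between the minima at the two ends of the path at B3LYP-D3(BJ)/def2-SVP in the gas phase.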